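At the reactant end of the path no bond has started to change, and the molecule is the allylic imidate `C=C[C@H](OC(=N)C(Cl)(Cl)Cl)c1ccccc1Cl`. The product end is the amide `O=C(NC/C=C\c1ccccc1Cl)C(Cl)(Cl)Cl`. With labels on the reacting atoms, the reaction is `Clc1ccccc1[C@H:9]([CH:2]=[CH2:7])[O:4][C:6](C(Cl)(Cl)Cl)=[NH:3]>>Clc1ccccc1/[CH:9]=[CH:2]\[CH2:7][NH:3][C:6](C(Cl)(Cl)Cl)=[O:4]`. As drawn, from left to right, this step is a [3,3]-sigmatropic rearrangement of an allylic imidate to an amide (the Overman type).

In the reactant, a chain of six atoms runs N3, C6, O4, C9, C2, C7. N3 carries one hydrogen and is joined to C6 by a double bond. C6 is singly bonded to O4 and also bears the trichloromethyl group, with three chlorines on a single carbon. O4 links C6 to C9. C9 is a stereocentre: it bears one hydrogen, O4, C2 and an ortho-chlorophenyl group, whose chlorine stands on the ring carbon next to the point of attachment. C2 carries one hydrogen and is joined by a double bond to C7, a methylene end with two hydrogens and no other group. N3 and C7, the two ends of the chain, are not bonded to each other in the reactant.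

The new bond is N3-C7, which forms between the nitrogen and the methylene end. The bond that is lost is O4-C9, which breaks between the oxygen and the carbon bearing the aryl group. In the drawn structures, C6-O4 rises to a double bond and N3-C6 drops to a single bond. At the other end of the chain, C9-C2 rises to a double bond and C2-C7 drops to a single bond. In the product, C6 still bears the trichloromethyl group, with O4 as its carbonyl oxygen and N3 as the amide nitrogen, and N3 keeps its hydrogen. C7 is a methylene group between N3 and C2. C9 keeps its hydrogen and its aryl group but is now an alkene carbon and no stereocentre, and the double bond is drawn cis, with the aryl group and C7 on the same side. At the saddle point the reacting atoms form a ring of six atoms, and its shape is chair.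

Counted from the minimum at the reactant end of the path, the energies are electronic, at B3LYP-D3(BJ)/def2-SVP in the gas phase; how far a bond has come is measured by the share made of its change in Wiberg bond order from end to end of the path. The step has a barrier of 29.4 kcal/mol and a reaction energy of -22.6 kcal/mol. The saddle point in numbers: N3-C7 2.33 Å (bond order 0.22) and O4-C9 2.01 Å (bond order 0.34). 42%: so far, on the mean, the two forming and breaking bonds have come at the saddle point; over 221 steps of the class, computed alike, the median is 44%, and the middle eight tenths run from 41% to 47%: this step lies at the lower edge of that span, within a point of its end. These steps split at their median reaction energy, -20.4 kcal/mol: the more downhill half has its saddle points at a median of 43%, the other half at 46%: 3 points apart, the more downhill half the less far along, but step by step the tie is weak (a correlation of +0.46 between reaction energy and progress; under +0.50): in this class the two halves do not part clearly; this step is of the more downhill half. Beside two other classes computed alike, from the most downhill on, each with its median reaction energy and the median of how far the bonds have come at its saddle points: 376 steps of the kind a retro-Diels-Alder loss of dinitrogen from the bicyclic adduct of an azine and an alkene: -35.3 kcal/mol, 39%; this step's own class, 221 steps: -20.4 kcal/mol, 44%; 36 steps of the kind a [2+2] cycloreversion of a beta-lactam to an alkene and an isocyanate: +13.8 kcal/mol, 66%. In 0 of every 100 steps of this step's class the bond that stands in N3-C7's place is further along at the saddle point than the one in O4-C9's, in 94 the other way round; in 6 the two are level or no call can be made; in this step O4-C9 is the further along. Within 3 points of the median of this step's class: there lie eight of ten or more of its steps, and so much a next step of the class has to allow for. With the geometries unchanged, a better level, ωB97M-V/def2-TZVP, gives this step a barrier of 37.2 kcal/mol and a reaction energy of -18.3 kcal/mol. At ωB97M-V/def2-TZVP the median reaction energy for this step's class would be about -17 kcal/mol in place of -20.4 kcal/mol.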